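On seeing the structures, the forecaster thought of a group transfer in one stage, with a dipole taking up a carbon-hydrogen bond of propane at its two ends. What can be read off the drawings without any number? The reactants are `C[CH2:9]C` and `[H]/N=C/[N+:2]([C-:8]=C)=[CH2:7]`, and the single product is `[H]/N=C/[N:2]([C:8](=C)[CH:9](C)C)[CH3:7]`. H9 sits on C9 in propane and on C7 in the product. C9-H9 breaks, C7-H9 forms, and C9-C8 forms. The reacting atoms C9, H9, C7, N2 and C8 make up a ring of five at the saddle point.

How high did the forecaster put the climb? The forecaster mistakenly took the charges of the dipole to be spread over its neighbouring groups, though resonance keeps them essentially within the C7-N2-C8 unit, and it reasoned that this supposed spreading should weaken the push from C8. It expected the product to lie below the reactants. Even so, the forecaster judged that breaking an unactivated bond of an alkane in a neutral step should be costly, and it guessed the barrier on those grounds.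

Where did it put the atoms? The forecaster pictured the hydrogen roughly equidistant from C9 and C7, and it guessed the C7-H9 distance from that. The forecaster thought that the bonding between the two carbons would be less developed than the hydrogen transfer, so it expected C9-C8 to be long. The forecaster argued that the energy released should pull the transition state toward the reactants, while the hard bond cleavage should push it toward the product. It guessed a central transition state from these two pulls.

What has to be known about the geometry? The calculation gives C9-C8 at 2.54 Å and C7-H9 at 1.39 Å and C9-H9 at 1.35 Å at the transition state. On the two bonds to the hydrogen: C9-H9 at the transition state, 1.35 Å, is shorter than C7-H9, 1.39 Å.

How much bonding do these distances carry? A convention is needed for that: the bond orders are of Wiberg's kind, in the IAO basis and the charges are IAO charges, at B3LYP-D3(BJ)/def2-SVP on the data set's geometries. The calculation then gives a bond order of 0.49 for C9-H9 at the transition state, and the bond order of C7-H9 at the transition state, 0.45, is larger than that of C9-C8, 0.30. On each bond's share of its change: C9-C8 has made 31% of its change in bond order at the transition state, C7-H9 has made 47% of its change in bond order, and C9-H9 has made 49% of its change in bond order. For the two forming bonds, C7-H9 is further along than C9-C8 at the transition state. The calculation also gives a bond order of 1.14 for C7-N2 at the transition state and a synchronicity of 0.87 at the transition state. As a single figure for the three bonds, on average the three forming and breaking bonds stand at 42% of their change in bond order at the transition state.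

Now the energies, and what they are counted in: unless something else is named, an energy here is an electronic energy at B3LYP-D3/TZVP in the gas phase, and a barrier is counted from the separate reactants, each as the data set optimised it on its own. The RGD1 data set gives the energies, at B3LYP-D3/TZVP; ours, on the set's geometries, are the bond orders and charges, at B3LYP-D3(BJ)/def2-SVP; the set assigned the saddle point to this reaction with a trained classifier, and it reports no path followed from it at a DFT level. For the forward step the calculation gives a 25.7 kcal/mol barrier in electronic energy at B3LYP-D3/TZVP in the gas phase (above the separate reactants, each as the data set optimised it on its own). Between the two sides it gives a -72.5 kcal/mol reaction energy in electronic energy at B3LYP-D3/TZVP in the gas phase (between the molecules of the two sides, each as the data set optimised it on its own). For the way back it gives a 98.2 kcal/mol reverse barrier in electronic energy at B3LYP-D3/TZVP in the gas phase (above the product as the data set optimised it on its own).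

What became of each item? On the barrier: the blind forecast of 35.0 kcal/mol for the barrier in electronic energy at B3LYP-D3/TZVP in the gas phase (above the separate reactants, each as the data set optimised it on its own) came out 9.3 kcal/mol too high. On the bond between the two carbons: the blind forecast of 2.20 Å for C9-C8 at the transition state came out 0.34 Å too short. On the new bond to hydrogen: the forecast of 1.45 Å for C7-H9 came out 0.06 Å too long, which counts as a hit. On the position of the saddle point: the blind forecast that the transition state would be central holds: this is a central transition state.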